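We stand at the reactant end of the path, with every bond as drawn on the left of the arrow, and we write the whole step on the board: `CN(C)[c:5]1nc[cH:1][n:8][n:7]1.COC(=O)C[C:4]#[CH:3]>>COC(=O)C[c:4]1[cH:1]cn[c:5](N(C)C)[cH:3]1.[N:8]#[N:7]`. The left partner is `CN(C)[c:5]1nc[cH:1][n:8][n:7]1`, a ring of six atoms, three of them nitrogen, with a dimethylamino group on one carbon. That carbon is C5. Going round the ring, C5 is bonded to N7, N7 to N8, and N8 to C1, which carries a hydrogen; the other way round, C5 reaches C1 through the third nitrogen and one more carbon. The right partner is `[CH:3]#[C:4]CC(=O)OC`, where C3 carries the terminal hydrogen and C4 carries the methylene group that leads to the methyl ester. Comparing the two sides of the arrow, we count two bonds that form, C5-C3 and C1-C4, and two that break, C5-N7 and N8-C1. N7 and N8 leave as `N#N`, and C1, C4, C3 and C5 all stand in the new ring of `COC(=O)Cc1ccnc(N(C)C)c1`, which holds one nitrogen.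

The step drawn here, read from left to right, is a Diels-Alder reaction of a triazine or pyridazine with an alkyne in which dinitrogen leaves in the same kinetic step. From the saddle point the path followed at this level leads down to the aromatic ring and dinitrogen; at the bicyclic adduct's geometry, far below the saddle point, it crosses a nearly flat shelf, falling only a little, without stopping at a minimum: on this path cycloaddition and loss of dinitrogen are one step.

We need two conventions on the board. For the energies, unless something else is named, barriers are counted from the complex of the two partners and given in electronic energy, in the gas phase, at B3LYP-D3(BJ)/def2-SVP. For the bonds, the bond orders are of Wiberg's kind, in the IAO basis and the charges are IAO charges.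

We keep our eye on C5, C3, C1 and C4, the atoms of the two new bonds, and on N7 and N8. Once 1% of the stretch of the path in which the bonds change lies behind, the electronic energy at B3LYP-D3(BJ)/def2-SVP in the gas phase has come to 23.4 kcal/mol above the complex of the two partners; C5-C3 measures 2.48 Å (bond order 0.08), C1-C4 measures 2.39 Å (0.10), C5-N7 measures 1.37 Å (1.27), N8-C1 measures 1.34 Å (1.41).

Where does the transition state lie? The transition state comes at 14% of the stretch of the path in which the bonds change. In the calculation the saddle point carries a barrier that comes to 33.8 kcal/mol in electronic energy above the complex of the two partners at B3LYP-D3(BJ)/def2-SVP in the gas phase, and beside it stands a barrier that comes to 33.6 kcal/mol in electronic energy above the complex of the two partners at ωB97M-V/def2-TZVP//B3LYP-D3(BJ)/def2-SVP in the gas phase.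

How far have the four bonds moved in bond order at that saddle point? At the transition state the four forming and breaking bonds stand, on average, at 21% of their change in bond order; under 40% counts as early and over 60% as late, so it is early; the per cent of the stretch measures something else, the place on the way. Which has come further there, C1-C4 or C5-N7? At the transition state, C1-C4 is further along than C5-N7.

Do the bonds change together or one after the other? Along the path C5-N7 lags behind C1-C4, and along the path C5-C3 changes before N8-C1. And the pair that breaks, C5-N7 and N8-C1? Along the path N8-C1 and C5-N7 change together.

At what place on the way does each bond reach the middle of its change? C1-C4 has made half of its change by 21% of the stretch of the path in which the bonds change, and C5-C3 has made half of its change by 26% of that stretch. For the pair in the ring, C5-N7 has made half of its change by 76% of that stretch, and N8-C1 has made half of its change by 75% of that stretch. The path runs in two stages through a single transition state, with no minimum between them.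

Now we come back to the two ring bonds that have to break, C5-N7 and N8-C1, and read them beside the two new ones. Once 99% of the stretch of the path in which the bonds change lies behind, the electronic energy at B3LYP-D3(BJ)/def2-SVP in the gas phase has come to 38.3 kcal/mol below the complex of the two partners; C5-C3 measures 1.42 Å (bond order 1.27), C1-C4 measures 1.41 Å (1.31), C5-N7 measures 2.21 Å (0.13), N8-C1 measures 2.21 Å (0.14).

At 99% of that stretch the path is not yet at its end: the energy there lies 48.0 kcal/mol above the minimum at the product end of the path. The calculation finds a reaction energy of -86.3 kcal/mol in electronic energy between the minima at the two ends of the path at B3LYP-D3(BJ)/def2-SVP in the gas phase.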